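`N#Cc1cccc([C:4]2=[CH:5][CH2:3][CH2:2]2)c1>>N#Cc1cccc([C:4]([CH:5]=[CH2:3])=[CH2:2])c1`

`CC(C)(C)OC(=O)[C:4]1=[CH:5][CH2:3][CH2:2]1>>CC(C)(C)OC(=O)[C:4]([CH:5]=[CH2:3])=[CH2:2]`

The two reactions drawn here belong to one class: read from left to right, each is an electrocyclic ring opening of a cyclobutene.

In both reactions the same four carbons make up the ring: C4 and C5 are joined by the double bond, C3 is bonded to C5, C2 is bonded to C4, and the methylene carbons C3 and C2 are bonded to each other. C5 carries one hydrogen and C4 carries the substituent. The 3-cyanophenyl member is a cyclobutene whose C4 bears a benzene ring with a cyano group meta to the point of attachment. The tert-butoxycarbonyl member is a cyclobutene whose C4 bears an ester group, bonded through its carbonyl carbon, with a tert-butyl group on the ester oxygen. One bond breaks, C3-C2, and the ring opens there. C5-C4 drops to a single bond, and C3-C5 and C4-C2 each rise to a double bond. The one group changed from member to member stands on C4. That atom keeps its three neighbours, lies next to C2, an end of the breaking bond, and is itself an end of two bonds that change order. The products are open-chain conjugated dienes with methylene ends C2 and C3, each carrying its group on C4.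

A barrier means, for both members, the height above the reactant at its lowest located minimum; no structure is optimised anew in the solvent model: the geometries are the gas-phase ones; the kind of energy and the level stay the same throughout: electronic energy, at B3LYP-D3(BJ)/def2-SVP; a gap is called only where it is larger than 1.0 kcal/mol.

In the gas phase one finds a barrier of 35.4 kcal/mol for the 3-cyanophenyl member and of 34.4 kcal/mol for the tert-butoxycarbonyl member; with 1.0 kcal/mol between the two, the barriers are too close to call.

In a conductor-like polarizable continuum model of toluene the calculation gives 35.4 kcal/mol for the 3-cyanophenyl member and 34.3 kcal/mol for the tert-butoxycarbonyl member: the two lie 1.1 kcal/mol apart, and the tert-butoxycarbonyl member has the lower barrier.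

With the change of medium the 3-cyanophenyl member's barrier moves by 0.0 kcal/mol and the tert-butoxycarbonyl member's by -0.1 kcal/mol; with its sign, as the tert-butoxycarbonyl member's barrier less the 3-cyanophenyl member's, the gap reads -1.0 kcal/mol and then -1.1 kcal/mol: a move of 0.1 kcal/mol.

Among 177 counted pairs that 120 reactions of the class form, 0.1 kcal/mol is the median size of a barrier's move and 0.1 kcal/mol that of a gap's; eight of ten gaps move by 0.2 kcal/mol or less; of the 110 pairs whose gap is called in the gas phase, the order in the conductor-like model of toluene is the same in 108, the reverse in none and too close to call in 2; the count takes in this pair too.

Turning to a further pair of the class, the gap in the conductor-like model of toluene is estimated as the gap in the gas phase, plus or minus 0.2 kcal/mol in eight cases of ten; a single barrier moves no further here than a gap: 0.1 kcal/mol in the median against 0.1 kcal/mol; the 0.2 kcal/mol comes from the spread of the gaps' moves and says nothing of the error of the continuum model.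

This pair's gap moves by 0.1 kcal/mol, within the allowance of 0.2 kcal/mol; the order of the two is too close to call in the gas phase and called in the conductor-like model of toluene, with the tert-butoxycarbonyl member the lower.

How often such an estimate holds was counted on some computed cases of the class; for further cases it may hold less often.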